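Let us start with what is drawn. The dipole is `C=CC[N+:8](=[CH2:5])[O-:1]`: N8 carries an allyl group, the oxide oxygen O1 and a methylene carbon, C5, which bears only hydrogens. The partner is `[CH:7]1=[CH:2]C1`, a ring of three carbons in which C2 and C7 share the double bond and the third carbon is a methylene. In the product `C=CC[N:8]1[CH2:5][C@@H:2]2C[C@@H:7]2[O:1]1` a five-membered ring is fused to the three-membered one. C5-C2 forms and O1-C7 forms; C5-N8 drops to a single bond, and C2-C7 drops to a single bond.

What would one say from the structures alone? The forecaster reasoned that the small ring is the decisive partner. It reasoned that C2 and C7 would relax on going from trigonal to tetrahedral. The barrier should therefore lie below that of an ordinary alkene. The forecaster thought that the allyl group is too remote to matter. The step was expected to release much energy, since two pi bonds would become two sigma bonds.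

Now we need a convention: the level is ωB97M-V/def2-TZVP//B3LYP-D3(BJ)/def2-SVP in the gas phase and the energies are given in electronic energy, unless something else is named; a barrier is counted from the separated molecules. For the endo saddle point, with its reacting atoms in a ring of five, the calculation gives a barrier in electronic energy above the separated molecules at ωB97M-V/def2-TZVP//B3LYP-D3(BJ)/def2-SVP in the gas phase that comes to 6.3 kcal/mol. On the height of the climb, the blind forecast of 8.0 kcal/mol for the barrier in electronic energy above the separated molecules at ωB97M-V/def2-TZVP//B3LYP-D3(BJ)/def2-SVP in the gas phase lies 1.7 kcal/mol over the calculated value and counts as a hit. Across the whole step we have a reaction energy of -59.8 kcal/mol in electronic energy between the separate, relaxed molecules of the two sides at ωB97M-V/def2-TZVP//B3LYP-D3(BJ)/def2-SVP in the gas phase. The blind forecast of -46.0 kcal/mol for the reaction energy in electronic energy between the separate, relaxed molecules of the two sides at ωB97M-V/def2-TZVP//B3LYP-D3(BJ)/def2-SVP in the gas phase lies 13.8 kcal/mol over the calculated value.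

The same saddle point carries other numbers, so let us walk through the kinds of energy. With the vibrational ground level included we find a barrier in electronic energy with zero-point energy above the separated molecules at ωB97M-V/def2-TZVP//B3LYP-D3(BJ)/def2-SVP in the gas phase that comes to 7.7 kcal/mol. Next on the board comes a barrier in enthalpy above the separated molecules at ωB97M-V/def2-TZVP//B3LYP-D3(BJ)/def2-SVP in the gas phase that comes to 7.0 kcal/mol. The free energy is the next entry, a barrier in free energy (harmonic, 1 atm) above the separated molecules at ωB97M-V/def2-TZVP//B3LYP-D3(BJ)/def2-SVP in the gas phase that comes to 19.5 kcal/mol. Treating the low modes differently, we write a barrier in free energy (low modes after Grimme, 1 atm) above the separated molecules at ωB97M-V/def2-TZVP//B3LYP-D3(BJ)/def2-SVP in the gas phase that comes to 19.8 kcal/mol. The standard state of a free energy for dissolved species fixes every species at unit molar concentration in place of unit pressure. In that state the harmonic value is a barrier in free energy (harmonic, 1 M) above the separated molecules at ωB97M-V/def2-TZVP//B3LYP-D3(BJ)/def2-SVP in the gas phase that comes to 17.6 kcal/mol.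

From where do we count? For the other starting point we write on the board a barrier in electronic energy above the complex of the two partners at ωB97M-V/def2-TZVP//B3LYP-D3(BJ)/def2-SVP in the gas phase that comes to 10.0 kcal/mol.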